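Four bonds have to change on the way through `C[C:6]1=[CH:4][C@@H:7](Cl)[O:2]1>>C[C:6](/[CH:4]=[CH:7]\Cl)=[O:2]`: O2-C7, O2-C6, C4-C7 and C6-C4. As drawn, from left to right, this step is a four-electron ring opening of a 2H-oxete.

Take the molecule on the left. It is a four-membered ring of one oxygen and three carbons, running O2, C6, C4, C7 and back to O2. O2 is the ring oxygen, held by single bonds to C6 and to C7. C6 and C4 share the ring double bond. C6 carries a methyl group, and C4 carries one hydrogen. C7 is the saturated ring carbon: it is joined to C4 and O2, and it carries a chlorine and a hydrogen. That puts an oxygen and a chlorine on the same carbon, and C7 is the one stereocentre of the molecule as drawn.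

Now the changes. O2-C7 breaks, and this is the one bond that is lost outright. The ring opens there, and no connection appears between atoms that were apart. The other three changes are changes of order along the chain that remains. O2-C6 rises to a double bond, C4-C7 rises to a double bond, and C6-C4 drops to a single bond. The methyl group and the carbon-chlorine bond appear on both sides as they were, and both sides hold the same atoms, so nothing is added or lost.

What is new on the right is an open chain with a methyl ketone at C6 and an alkene between C4 and C7. C7 now bears its chlorine and hydrogen on an alkene carbon, with the chlorine and C6 on the same side of that alkene as drawn, and the stereocentre is gone.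

Gas phase, electronic energies, barriers from the reactant at its lowest located minimum; the geometries come from B3LYP-D3(BJ)/def2-SVP. From M06-2X/def2-TZVP to ωB97M-V/def2-TZVP this step's barrier goes from 38.7 kcal/mol to 35.5 kcal/mol: by -3.2 kcal/mol. The 206 steps of its class computed alike show -2.7 kcal/mol in the median for that change, eight of ten between -3.1 kcal/mol and -2.3 kcal/mol: this step lies under the lower end of that span. Add the class's median to a barrier at M06-2X/def2-TZVP: in eight of ten or more of these steps the sum lay within 0.4 kcal/mol of the barrier at ωB97M-V/def2-TZVP; on a next step of the class allow for as much. This step's own sum, 36.0 kcal/mol, misses its barrier at ωB97M-V/def2-TZVP by 0.5 kcal/mol: more than the allowance.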